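Read as drawn, the two partners are `N[C:6](=O)[OH:8]` and `CO[CH:2]=[CH2:9]`. In the first, C6 carries an amino group, a doubly bonded oxygen and the hydroxyl oxygen O8. In the second, C2 bears a methoxy group and is doubly bonded to the unsubstituted methylene carbon C9. The product `CO[CH:2]([OH:8])[CH2:9][C:6](N)=O` has the hydroxyl group on C2 and the carbamoyl carbon on C9. Two bonds form, C9-C6 and C2-O8. One bond, C6-O8, breaks. C2-C9 drops to a single bond. The reacting atoms C6, O8, C2 and C9 make up a ring of four atoms at the transition state.

From these structures alone a forecaster tried to say how the step would run. The forecaster reasoned that the methoxy group on C2 polarizes the double bond, so that C9 should be the nucleophilic end. It reasoned that an attack through C9 would leave positive character on C2 next to the methoxy oxygen. C6 was thought to be the electrophilic partner, and the carbon-carbon bond was therefore expected to be made ahead of the bond from C2 to O8. The forecaster argued that the oxygen would leave C6 and move to C2 only once C6 had become tetrahedral. The forecaster judged the cleavage of the bond between C6 and O8 to be the costly event, so the transition state should lie late on the path. It pictured a charge-separated stretch between the carbon-carbon bonding and the oxygen transfer, so the profile was expected to run in two stages over a single transition state. The forecaster thought that a four-centre exchange of this kind lacks a comfortable orbital pathway, and the barrier was expected to be high in spite of some help from the amino and methoxy groups.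

Two conventions are needed to follow the path. For the energies, energies are given in electronic energy at B3LYP-D3(BJ)/def2-SVP in the gas phase, unless something else is named, and a barrier is counted from the complex of the two partners. For the bonds, the bond orders are of Wiberg's kind, in the IAO basis.

The place to look at is the top of the profile, where all three bonds that form or break can be inspected side by side: at 47% of the stretch of the path in which the bonds change the electronic energy at B3LYP-D3(BJ)/def2-SVP in the gas phase is 66.7 kcal/mol above the complex of the two partners, with C9-C6 at 1.73 Å (bond order 0.65), C2-O8 at 2.13 Å (0.24), C6-O8 at 1.62 Å (0.62). This point is the saddle point itself, and the calculation yields a barrier in electronic energy above the complex of the two partners at B3LYP-D3(BJ)/def2-SVP in the gas phase that comes to 66.7 kcal/mol. A single-point energy on the same geometry gives a barrier in electronic energy above the complex of the two partners at ωB97M-V/def2-TZVP//B3LYP-D3(BJ)/def2-SVP in the gas phase that comes to 64.0 kcal/mol. On the height of the climb, the blind forecast of 45.0 kcal/mol for the barrier in electronic energy above the complex of the two partners at B3LYP-D3(BJ)/def2-SVP in the gas phase lies 21.7 kcal/mol under the calculated value.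

Where on the path does this saddle point stand? The blind forecast that the transition state would be late does not hold: judged by how far the bond changes have come, the transition state is central.

What remains to be inspected is the product end, where O8 has changed its carbon partner: at 99% of the stretch of the path in which the bonds change the electronic energy at B3LYP-D3(BJ)/def2-SVP in the gas phase is 19.6 kcal/mol above the complex of the two partners, with C9-C6 at 1.54 Å (bond order 0.93), C2-O8 at 1.52 Å (0.87), C6-O8 at 2.14 Å (0.08).

Do the two new bonds change one after the other? Concerning the sequence, the blind forecast that C9-C6 would change before C2-O8 along the path holds: along the path C9-C6 changes before C2-O8. As to the overall form of the path, the forecast that the path would run in two stages does not hold: along the path the bonds change in one stage.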